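I start with the drawing: `C=C[N:5]=[N+:3]=[N-:4].C[C:7]#[C:2]c1cccnc1>>C=C[n:5]1[n:3][n:4][c:7](C)[c:2]1-c1cccnc1`. N5 carries the vinyl group. N3 stands in the middle of the azide chain, and N4 is its open end. On the alkyne, C7 carries a methyl group and C2 carries the pyridine ring. Two bonds form, N5-C2 and N4-C7. They close a five-membered ring of N5, N3, N4, C7 and C2. The vinyl group and the pyridine ring end up on neighbouring ring atoms. As drawn, from left to right, this step is a 1,3-dipolar cycloaddition of an azide to an alkyne.

From these structures alone one would expect several things. The forecaster reasoned that an internal alkyne would react less readily than a terminal one because both ends would have to bend back. It reasoned that the pyridine ring should help by lowering the unoccupied orbital of the alkyne, and that the methyl group should partly offset this. It thought the vinyl group would add some distortion cost. It expected this arrangement of neighbouring groups to cost more than the alternative one. The forecaster expected a strongly exothermic reaction because one carbon-carbon pi bond and one nitrogen-nitrogen pi bond would become two sigma bonds as the ring formed. It reasoned that lost conjugation in both partners would trim that. It thought the neighbouring vinyl and pyridine groups would trim it further.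

Now I need a reference point. Barriers are counted from the separated molecules; unless something else is named they are given in electronic energy, in the gas phase, at ωB97M-V/def2-TZVP//B3LYP-D3(BJ)/def2-SVP. On that footing I get a barrier of 21.2 kcal/mol in electronic energy above the separated molecules at ωB97M-V/def2-TZVP//B3LYP-D3(BJ)/def2-SVP in the gas phase. The blind forecast of 25.0 kcal/mol for the barrier in electronic energy above the separated molecules at ωB97M-V/def2-TZVP//B3LYP-D3(BJ)/def2-SVP in the gas phase came out 3.8 kcal/mol too high.

I keep the saddle point and change the kind of energy. Zero-point energy comes next, and it brings a barrier of 21.8 kcal/mol in electronic energy with zero-point energy above the separated molecules at ωB97M-V/def2-TZVP//B3LYP-D3(BJ)/def2-SVP in the gas phase. Enthalpy comes after that, with a barrier of 21.4 kcal/mol in enthalpy above the separated molecules at ωB97M-V/def2-TZVP//B3LYP-D3(BJ)/def2-SVP in the gas phase. Then free energy, where I write down a barrier of 34.9 kcal/mol in free energy (harmonic, 1 atm) above the separated molecules at ωB97M-V/def2-TZVP//B3LYP-D3(BJ)/def2-SVP in the gas phase. The other standard state leaves me with a barrier of 33.1 kcal/mol in free energy (harmonic, 1 M) above the separated molecules at ωB97M-V/def2-TZVP//B3LYP-D3(BJ)/def2-SVP in the gas phase.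

The low modes are the remaining choice. The treatment after Grimme gives each vibration an entropy between that of a harmonic oscillator and that of a free rotor, closer to the rotor the softer the vibration, while zero-point energy and enthalpy stay harmonic. With that treatment I have a barrier of 35.4 kcal/mol in free energy (low modes after Grimme, 1 atm) above the separated molecules at ωB97M-V/def2-TZVP//B3LYP-D3(BJ)/def2-SVP in the gas phase. At the other standard state I have a barrier of 33.5 kcal/mol in free energy (low modes after Grimme, 1 M) above the separated molecules at ωB97M-V/def2-TZVP//B3LYP-D3(BJ)/def2-SVP in the gas phase.

Now I hold the geometries and change the level. The barrier in electronic energy above the separated molecules in the gas phase, always with the saddle point and the minima on both sides as optimised at B3LYP-D3(BJ)/def2-SVP, comes to 15.0 kcal/mol at B3LYP-D3(BJ)/def2-SVP, 20.8 kcal/mol at B3LYP/6-31G(d), 13.7 kcal/mol at B3LYP-D3(BJ)/6-31G(d), 21.2 kcal/mol at M06-2X/6-311+G(d,p) and 21.2 kcal/mol at ωB97M-V/def2-TZVP. I compare each one with the level of the geometry itself. Going from B3LYP-D3(BJ)/def2-SVP to B3LYP/6-31G(d)//B3LYP-D3(BJ)/def2-SVP, in electronic energy in the gas phase, raises the barrier, counted from the separated molecules, by 5.8 kcal/mol. Then, going from B3LYP-D3(BJ)/def2-SVP to B3LYP-D3(BJ)/6-31G(d)//B3LYP-D3(BJ)/def2-SVP, in electronic energy in the gas phase, lowers the barrier, counted from the separated molecules, by 1.3 kcal/mol. Going from B3LYP-D3(BJ)/def2-SVP to M06-2X/6-311+G(d,p)//B3LYP-D3(BJ)/def2-SVP, in electronic energy in the gas phase, raises the barrier, counted from the separated molecules, by 6.2 kcal/mol.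

That settles the barrier, and I turn to where the step leads. The step ends with a -64.1 kcal/mol reaction energy in electronic energy between the minima at the two ends of the path at ωB97M-V/def2-TZVP//B3LYP-D3(BJ)/def2-SVP in the gas phase. The geometry's own level has a -60.9 kcal/mol reaction energy in electronic energy between the minima at the two ends of the path at B3LYP-D3(BJ)/def2-SVP in the gas phase. I also note a -69.3 kcal/mol reaction energy in electronic energy between the separate, relaxed molecules of the two sides at ωB97M-V/def2-TZVP//B3LYP-D3(BJ)/def2-SVP in the gas phase. The blind forecast of -52.0 kcal/mol for the reaction energy in electronic energy between the separate, relaxed molecules of the two sides at ωB97M-V/def2-TZVP//B3LYP-D3(BJ)/def2-SVP in the gas phase came out 17.3 kcal/mol too high.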